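Take the bonds in `C[C:9]1=[CH:3][C@H:4](c2ccc(C(F)(F)F)cc2)[O:7]1>>C[C:9](/[CH:3]=[CH:4]/c1ccc(C(F)(F)F)cc1)=[O:7]` and call them by their labels. O7-C4 breaks. C9-C3 drops to a single bond. O7-C9 rises to a double bond, and C3-C4 rises to a double bond too. That makes one bond to break and three bonds that change their order, and you join no new pair of atoms.

As drawn, from left to right, this step is a four-electron ring opening of a 2H-oxete.

Walk round the reactant with me. It is a ring of four atoms. O7 is joined to C9 and to C4. C9 carries the methyl group and stands in a double bond to C3, and C3 is joined to C4. C4 bears one hydrogen and a phenyl ring with a trifluoromethyl group in the para position, and it is the stereocentre of the molecule.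

Now cross the arrow and read the other side. The ring is gone. The chain runs from the methyl group through C9, which holds O7 as a ketone oxygen, on to C3 and C4, and the aryl ring stays on C4. C3-C4 is drawn as a trans double bond, and O7 ends up bonded to C9 alone.

The one bond on your list that breaks is O7-C4. That is the bond to watch as you go along the path.

You need two conventions for that walk. For the energies, the level is B3LYP-D3(BJ)/def2-SVP in the gas phase and the energies are given in electronic energy, unless something else is named; a barrier is counted from the minimum at the reactant end of the path. By bond order is meant the Wiberg bond order in the IAO basis.

Look at O7-C4 now. 6% into the stretch of the path in which the bonds change, the electronic energy at B3LYP-D3(BJ)/def2-SVP in the gas phase stands at 7.1 kcal/mol above the minimum at the reactant end of the path; O7-C4 is 1.57 Å long (bond order 0.85).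

Where does the transition state lie? The transition state comes at 56% of the stretch of the path in which the bonds change. How far have the bond changes come there? Judged by how far the bond changes have come, the transition state is central. In how many stages do the bonds change? Along the path the bonds change in one stage. And where does O7-C4 stand on that scale? O7-C4 is half changed at 58% of the stretch of the path in which the bonds change.

How high is the transition state? You get an 18.7 kcal/mol barrier in electronic energy above the minimum at the reactant end of the path at B3LYP-D3(BJ)/def2-SVP in the gas phase. Beside it stands a 22.7 kcal/mol barrier in electronic energy above the minimum at the reactant end of the path at ωB97M-V/def2-TZVP//B3LYP-D3(BJ)/def2-SVP in the gas phase.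

Now read O7-C4 once more, at the transition state. 56% into the stretch of the path in which the bonds change, the electronic energy at B3LYP-D3(BJ)/def2-SVP in the gas phase stands at 18.7 kcal/mol above the minimum at the reactant end of the path; O7-C4 is 1.97 Å long (bond order 0.50).

At 56% of that stretch the path is not yet at its end: the energy there lies 49.9 kcal/mol above the minimum at the product end of the path. The calculation gives a -31.2 kcal/mol reaction energy in electronic energy between the minima at the two ends of the path at B3LYP-D3(BJ)/def2-SVP in the gas phase.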